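`Brc1ccc([CH2:6][OH:4])cc1.[CH2:3]=[O:7]>>Brc1ccc([CH:6]=[O:4])cc1.[OH:7][CH3:3]`

`Brc1ccc([CH2:6][OH:4])cc1.C[CH:3]=[O:7]>>Brc1ccc([CH:6]=[O:4])cc1.C[CH2:3][OH:7]`

As drawn, from left to right, either reaction is an uncatalysed transfer of two hydrogens from an alcohol to a carbonyl group.

The alcohol is the same in both reactions: para-bromobenzyl alcohol, a benzene ring with a bromine atom para to C6, the carbon that bears H6 and the hydroxyl group O4-H4. The hydrogen member is the first reaction drawn, and the methyl member is the second. The partner of the alcohol is an aldehyde in each, with C3 as its carbonyl carbon and O7 as its carbonyl oxygen. In each, two bonds break, H6-C6 and O4-H4, and two form, H6-C3 and H4-O7: H6 passes from C6 to C3, and H4 passes from O4 to O7. The C6-O4 bond rises to a double bond, and the C3-O7 bond drops to a single bond.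

One group differs, the group on C3. In the hydrogen member the partner is formaldehyde, and that group is a hydrogen atom; in the methyl member the partner is acetaldehyde, and it is a methyl group. It stands directly on C3, an atom that gains a bond. The alcohol gives para-bromobenzaldehyde in both reactions, with C6 as its carbonyl carbon and O4 as its carbonyl oxygen. The hydrogen member yields methanol, and the methyl member yields ethanol.

Both members' barriers are counted from the separated molecules; the geometries come from B3LYP-D3(BJ)/def2-SVP for both levels; two barriers that lie 1.0 kcal/mol or less apart count as too close to call; all barriers here are electronic energies in the gas phase. At B3LYP/def2-SVP the calculation gives 18.6 kcal/mol for the hydrogen member and 22.7 kcal/mol for the methyl member; the hydrogen member's is the lower by 4.1 kcal/mol. For the hydrogen member the barrier at B3LYP-D3(BJ)/def2-SVP is 15.1 kcal/mol, for the methyl member it is 17.4 kcal/mol; the gap is 2.3 kcal/mol, and the lower barrier is the hydrogen member's. From B3LYP/def2-SVP to B3LYP-D3(BJ)/def2-SVP the hydrogen member's barrier moves by -3.5 kcal/mol and the methyl member's by -5.3 kcal/mol; the gap, the methyl member's barrier less the hydrogen member's, goes from +4.1 kcal/mol to +2.3 kcal/mol: a move of 1.8 kcal/mol. Among 250 counted pairs that 226 reactions of the class form, the sizes of the moves have these medians: 5.2 kcal/mol for a barrier, 0.6 kcal/mol for a gap; for eight of ten gaps the move is 1.2 kcal/mol or less; where the gap is called at B3LYP/def2-SVP, in 144 pairs, the order holds at B3LYP-D3(BJ)/def2-SVP in 111, turns in none and is too close to call in 33; the count holds this pair too. With a further pair of the class in view, the gap at B3LYP/def2-SVP carries over to B3LYP-D3(BJ)/def2-SVP as it is, within 1.2 kcal/mol in eight cases of ten; against a gap's 0.6 kcal/mol, a barrier's own median move is 5.2 kcal/mol: twice as much or more; the 1.2 kcal/mol comes from the spread of the gaps' moves and holds nothing of the error of either level. This pair's gap moves by 1.8 kcal/mol, beyond the 1.2 kcal/mol that eight of ten keep; the hydrogen member has the lower barrier at B3LYP/def2-SVP and at B3LYP-D3(BJ)/def2-SVP alike: the order holds.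

How often such an estimate holds was counted on some computed cases of the class; for further cases it may hold less often.

B3LYP-D3(BJ)/def2-SVP puts the barriers too low: on the same geometries ωB97M-V/def2-TZVP gives 24.4 kcal/mol for the hydrogen member and 26.7 kcal/mol for the methyl member.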